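Start with what is drawn: `C=C/[CH:2]=[N+:9](/C)[O-:6].FC(F)(F)[N:3]=[CH2:8]>>C=C[C@@H:2]1[N:9](C)[O:6][N:3](C(F)(F)F)[CH2:8]1`. On the left, C2 carries a vinyl group and a hydrogen and is double-bonded to N9. N9 bears a methyl group and O6, with the formal positive charge on N9 and the formal negative charge on O6. In the partner, C8 is a methylene end double-bonded to N3, and N3 bears the trifluoromethyl group. C2-C8 and O6-N3 are the new bonds. C2-N9 drops to a single bond, and C8-N3 drops to a single bond. The product as drawn holds a five-membered ring.

The step drawn here, read from left to right, is a 1,3-dipolar cycloaddition of a nitrone to an imine. This way round is computed here as a rival to the other one; whether partners of these two kinds take it in an experiment is not said here.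

How high is the saddle point on the way to that ring? And what has to be known before any height means something: which kind of energy, and measured from where? For what follows, unless something else is named, an energy here is an electronic energy at ωB97M-V/def2-TZVP on geometries from B3LYP-D3(BJ)/def2-SVP in the gas phase, and a barrier is counted from the separated molecules. On that count the calculation finds a barrier of 20.6 kcal/mol in electronic energy above the separated molecules at ωB97M-V/def2-TZVP//B3LYP-D3(BJ)/def2-SVP in the gas phase.

Does the figure stay put once zero-point energy enters? The calculation returns a barrier of 21.8 kcal/mol in electronic energy with zero-point energy above the separated molecules at ωB97M-V/def2-TZVP//B3LYP-D3(BJ)/def2-SVP in the gas phase. Enthalpy is the next kind to test, and here the saddle point carries a barrier of 21.2 kcal/mol in enthalpy above the separated molecules at ωB97M-V/def2-TZVP//B3LYP-D3(BJ)/def2-SVP in the gas phase. Free energy comes next, and the harmonic treatment brings a barrier of 34.9 kcal/mol in free energy (harmonic, 1 atm) above the separated molecules at ωB97M-V/def2-TZVP//B3LYP-D3(BJ)/def2-SVP in the gas phase. How much rests on the treatment of the low modes? Handling them differently yields a barrier of 35.6 kcal/mol in free energy (low modes after Grimme, 1 atm) above the separated molecules at ωB97M-V/def2-TZVP//B3LYP-D3(BJ)/def2-SVP in the gas phase.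

One choice remains open. The standard state fixes the concentration at which each species is counted in a free energy, and for dissolved molecules it is a set molar concentration in place of a set gas pressure. Taken at that state, the harmonic treatment gives a barrier of 33.0 kcal/mol in free energy (harmonic, 1 M) above the separated molecules at ωB97M-V/def2-TZVP//B3LYP-D3(BJ)/def2-SVP in the gas phase. The other treatment of the low modes, at the same state, gives a barrier of 33.7 kcal/mol in free energy (low modes after Grimme, 1 M) above the separated molecules at ωB97M-V/def2-TZVP//B3LYP-D3(BJ)/def2-SVP in the gas phase.

All of these count from the separated molecules. Yet the two partners also form a complex, and that minimum is a starting point of its own. Measured from there, the saddle point stands at a barrier of 29.1 kcal/mol in electronic energy above the complex of the two partners at ωB97M-V/def2-TZVP//B3LYP-D3(BJ)/def2-SVP in the gas phase. How far apart do the two zeros lie? Counted from the complex of the two partners the barrier in electronic energy at B3LYP-D3(BJ)/def2-SVP in the gas phase is 11.4 kcal/mol higher than counted from the separated molecules. Keep basis-set superposition in mind: with a double-zeta basis, partners that sit close use each other's basis functions, so the complex and the saddle point both come out a few kcal/mol too low relative to the separated molecules.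

Where does the step lead? The step has a reaction energy of 12.9 kcal/mol in electronic energy between the minima at the two ends of the path at ωB97M-V/def2-TZVP//B3LYP-D3(BJ)/def2-SVP in the gas phase. It also has a reaction energy of 20.3 kcal/mol in electronic energy between the minima at the two ends of the path at B3LYP-D3(BJ)/def2-SVP in the gas phase. The transition state computed for this step is the endo one; the exo one lies lower in energy.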